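Let us put the two reactions side by side on the board. Here is the methylsulfonyl member, `O=C1CC[N+:4](=[CH2:6])[N-:7]1.CS(=O)(=O)[C:1](C)=[CH2:3]>>CS(=O)(=O)[C@@:1]1(C)[CH2:6][N:4]2CCC(=O)[N:7]2[CH2:3]1`, and here is the acetyl member, `O=C1CC[N+:4](=[CH2:6])[N-:7]1.CC(=O)[C:1](C)=[CH2:3]>>CC(=O)[C@@:1]1(C)[CH2:6][N:4]2CCC(=O)[N:7]2[CH2:3]1`. The partner is `[CH2:6]=[N+:4]1CCC(=O)[N-:7]1` in both, with the methylene carbon C6 on the positive N4 and the negative N7 next to the ring carbonyl. On the alkene, C3 is a plain methylene end, and C1 carries a methyl and the group we vary. Two bonds form: C6-C1 and N7-C3. We can read straight off the drawing that the change sits on C1, an atom that gains a bond.

From the structures one would expect the dipole to give and the alkene to accept, with the barrier falling as the alkene becomes a better acceptor. The forecaster reasoned that the acetyl carbonyl would draw density out of the alkene through its conjugated pi system. It thought the methylsulfonyl group would withdraw mainly by induction and would lower the acceptor level less. The forecaster pictured that tetrahedral group as taking up more room near the dipole ring. The forecaster concluded that the acetyl member should have the lower barrier, and it guessed a size for the gap.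

Now we turn to energies. Unless the sentence names something else, read every energy as electronic energy at ωB97M-V/def2-TZVP on geometries from B3LYP-D3(BJ)/def2-SVP in the gas phase and every barrier as measured from the separated molecules. First, the order of the pair: the blind forecast that the acetyl member would have the lower barrier does not hold: the barrier in electronic energy above the separated molecules at ωB97M-V/def2-TZVP//B3LYP-D3(BJ)/def2-SVP in the gas phase for the acetyl member, 5.6 kcal/mol, is higher than that for the methylsulfonyl member, 1.4 kcal/mol. The blind forecast of 3.0 kcal/mol for the gap by which the acetyl member would lie below the other, both barriers taken in electronic energy above the separated molecules at ωB97M-V/def2-TZVP//B3LYP-D3(BJ)/def2-SVP in the gas phase, came out 7.2 kcal/mol too large. Going from the acetyl group to the methylsulfonyl group on C1, the barrier in electronic energy above the separated molecules at ωB97M-V/def2-TZVP//B3LYP-D3(BJ)/def2-SVP in the gas phase of the methylsulfonyl member lies 4.2 kcal/mol below that of the acetyl member.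

Next we look inside the two transition states, with a word on terms: by bond order is meant the Wiberg bond order in the IAO basis, by charge the IAO charge, at B3LYP-D3(BJ)/def2-SVP. We begin where the group stands, at C1, and ask about C6-C1. In the calculation, C6-C1 stands at 36% of its change in bond order at the transition state of the methylsulfonyl member, while C6-C1 stands at 31% of its change in bond order at the transition state of the acetyl member. Then we cross to the methylene end and the other new bond, N7-C3. There, N7-C3 stands at 42% of its change in bond order at the transition state of the methylsulfonyl member, and N7-C3 stands at 47% of its change in bond order at the transition state of the acetyl member. Where on the path do these saddle points stand? The transition state is early in both members.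

Now we write the charges on the board, taking the substituted alkene carbon to start with: the charge on C1 at the transition state of the methylsulfonyl member, -0.28 e, is more negative than that at the transition state of the acetyl member, -0.11 e. At the methylene end, the charge on C3 at the transition state of the acetyl member, -0.18 e, is more positive than that at the transition state of the methylsulfonyl member, -0.22 e. Over on the dipole's two ends, the two members are about the same in the charge on C6 and the charge on N7, all at the transition state. And where does the step end? The reaction energy in electronic energy between the separate, relaxed molecules of the two sides at ωB97M-V/def2-TZVP//B3LYP-D3(BJ)/def2-SVP in the gas phase for the methylsulfonyl member, -46.5 kcal/mol, is lower than that for the acetyl member, -43.6 kcal/mol. We finish with the pair once more, at the level of the geometries: the barrier in electronic energy above the separated molecules at B3LYP-D3(BJ)/def2-SVP in the gas phase for the acetyl member, 0.7 kcal/mol, is higher than that for the methylsulfonyl member, -5.7 kcal/mol.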